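For the step `O=C(C(F)(F)F)[C@H:3]1[CH:7]=[CH:8][CH2:4][CH:10]=[CH:9]1>>O=C(C(F)(F)F)[c:3]1[cH:7][cH:8][cH:4][cH:10][cH:9]1.[H][H]`, which bonds change, and what does the calculation give for its barrier? The bond H3-H4 has to be made, and the bonds H3-C3 and C4-H4 have to be broken. As drawn, from left to right, this step is a loss of dihydrogen from a cyclohexa-1,4-diene to an arene. The ring of the reactant `O=C([CH:3]1[CH:7]=[CH:8][CH2:4][CH:10]=[CH:9]1)C(F)(F)F` has six carbon atoms, and going round it they run C3, C7, C8, C4, C10, C9. C7-C8 and C10-C9 are its two double bonds. The two saturated ring carbons, C3 and C4, stand opposite each other, with two alkene carbons on either path between them. C3 bears H3 and a trifluoroacetyl group, a ketone carbonyl whose carbon also carries a trifluoromethyl group; this is the one substituent on the ring. C4 bears H4 and a second hydrogen, which has no label and stays on C4. C7, C8, C9 and C10 each bear one hydrogen. H3 and H4 are the two atoms that leave the ring, and they leave as one molecule, `[H][H]`. Four ring bonds drawn single, C3-C7, C3-C9, C8-C4 and C4-C10, gain double-bond character, and the two drawn double bonds, C7-C8 and C10-C9, lose double-bond character. The trifluoroacetyl group keeps all its bonds as drawn, and so does its link to C3. What is new in `O=C([c:3]1[cH:7][cH:8][cH:4][cH:10][cH:9]1)C(F)(F)F` is the benzene ring: C3 now bears the trifluoroacetyl group and no hydrogen, and C4 bears one hydrogen. Geometries from B3LYP-D3(BJ)/def2-SVP; on them electronic energies in the gas phase, barriers from the reactant at its lowest located minimum. This step's barrier reads 43.8 kcal/mol at B3LYP-D3(BJ)/def2-SVP and 48.1 kcal/mol at ωB97M-V/def2-TZVP, a move by +4.3 kcal/mol. Over 73 steps of the class, computed alike, that change has a median of +3.6 kcal/mol; its middle eight tenths run from +3.2 kcal/mol to +4.0 kcal/mol: this step lies over the upper end of that span. In eight of ten or more of these steps the class's median, added to the barrier at B3LYP-D3(BJ)/def2-SVP, gave the barrier at ωB97M-V/def2-TZVP to within 0.4 kcal/mol: on a next step of the class computed alike allow for that much. This step's own sum, 47.4 kcal/mol, misses its barrier at ωB97M-V/def2-TZVP by 0.7 kcal/mol: more than the allowance.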